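`C1CCC(CC[S@@H+:8][SiH2-:3])C1>>C1CCC(CC[S:8][SiH3:3])C1`

`Fc1ccc(CC[S@@H+:8][SiH2-:3])cc1>>Fc1ccc(CC[S:8][SiH3:3])cc1`

Taken from left to right as drawn, each of the two reactions is a shift of a hydrogen from sulfur to silicon in the Lewis adduct of a silylene with a single thiol molecule, the second half of the insertion into the S-H bond, computed in the gas phase.

One group separates the two structures: the cyclopentyl member has a saturated five-membered ring at the end of its carbon chain, and the 4-fluorophenyl member has a phenyl ring there, with fluorine on the ring carbon opposite the chain. On the left-hand side of each reaction stands the adduct. Its sulfur S8 bears H8, Si3 and the chain, and carries a formal positive charge; its silicon Si3 bears two hydrogens besides and carries a formal negative charge. On the right-hand side stands a neutral molecule, in which S8 bears Si3 and the chain, and Si3 bears three hydrogens, the former H8 among them. In both members, Si3-H8 is the new bond of the right-hand side, and S8-H8 is lost. The changed group stands at one and the same place on both sides of each reaction. It is attached to the chain of two methylene carbons, whose other end is bonded to S8. That places the ring further off from the atoms whose bonds change, with those two carbons between it and S8, and with Si3 one atom beyond S8.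

Which member has the lower, that is the more negative, reaction energy is said only for differences above 1.0 kcal/mol; the reaction energies compared are electronic ones, for the gas phase; at neither level is a structure relaxed again: reactants and products stand as optimised at B3LYP-D3(BJ)/def2-SVP; one definition serves both members: right-hand side less left-hand side, taken between the reactant and the product, each at its lowest located minimum.

The cyclopentyl member's reaction energy at B3LYP/def2-SVP amounts to -43.0 kcal/mol, the 4-fluorophenyl member's to -41.9 kcal/mol; the cyclopentyl member's reaction energy is the lower of the two, by 1.1 kcal/mol.

At B3LYP-D3(BJ)/def2-SVP the cyclopentyl member shows a reaction energy of -43.4 kcal/mol, the 4-fluorophenyl member one of -42.4 kcal/mol, 1.0 kcal/mol from each other: no lower member is named.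

On paper, the 4-fluorophenyl member's reaction forwards and the cyclopentyl member's backwards add up to an exchange, whose energy is the 4-fluorophenyl member's reaction energy less the cyclopentyl member's.

As the level changes, the cyclopentyl member's reaction energy shifts by -0.4 kcal/mol, the 4-fluorophenyl member's by -0.5 kcal/mol; that takes the difference from +1.1 kcal/mol to +1.0 kcal/mol: a change of 0.1 kcal/mol.

From 117 reactions of this class 123 pairs were formed and counted: 1.1 kcal/mol is the median size of a difference's change, 0.8 kcal/mol that of a reaction energy's shift; in eight pairs out of ten the change is 2.2 kcal/mol or less; for the 53 pairs that can be ranked at B3LYP/def2-SVP, the ranking at B3LYP-D3(BJ)/def2-SVP is the same in 26, reversed in 5 and too close to call in 22; this pair is one of the pairs counted for the class.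

For one more pair from the class, carry the difference at B3LYP/def2-SVP over unchanged; eight times out of ten the difference at B3LYP-D3(BJ)/def2-SVP lies within 2.2 kcal/mol of that; the ranking is kept in 26 of 53 ranked pairs; for a single reaction energy the median shift, 0.8 kcal/mol, is not above the 1.1 kcal/mol by which a difference changes; what is measured is the change of level, not the error of either level.

Held against that rule, this pair's difference changes by 0.1 kcal/mol, within the rule's 2.2 kcal/mol; at B3LYP/def2-SVP the lower reaction energy belongs to the cyclopentyl member; at B3LYP-D3(BJ)/def2-SVP the call is too close.

How often such an estimate holds was counted on some computed cases of the class; for further cases it may hold less often.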